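`CC(=O)N(C)c1cccc[c:7]1-[c:9]1[n:3][o:6][c:1](=O)[o:8]1>>CC(=O)N(C)c1cccc[c:7]1[N:3]=[C:9]=[O:8].O=[C:1]=[O:6]`

`O=[c:1]1[o:6][n:3][c:9](-[c:7]2ccccc2Cc2ccccc2)[o:8]1>>O=[C:1]=[O:6].c1ccc(Cc2cccc[c:7]2[N:3]=[C:9]=[O:8])cc1`

Read from left to right, both reactions drawn here are of one class: each is a loss of carbon dioxide from a dioxazolone to an isocyanate (the Lossen type).

The acetyl(methyl)amino member and the benzyl member share a five-membered dioxazolone ring joined through one of its carbons to a benzene ring. The ring atoms run C9, N3, O6, C1, O8 and back to C9. C1 carries a carbonyl oxygen outside the ring, and C9 is attached to the benzene carbon C7. In both reactions one bond forms and three bonds break. C7-N3 forms and C7-C9 breaks, which shifts the attachment of C7 from C9 to N3. N3-O6 breaks and C1-O8 breaks, which opens the ring at two places and parts C1 and O6 from N3, C9 and O8. C9-O8 rises to a double bond, and O6-C1 rises to a double bond. The products are carbon dioxide, built from C1, O6 and the carbonyl oxygen, and an aryl isocyanate, in which C7 bears the chain N3, C9, O8. The one changed group stands on the benzene carbon next to C7, a carbon that gains and loses no bond. In the acetyl(methyl)amino member that group is a nitrogen bearing a methyl group and an acetyl group. In the benzyl member it is a methylene carbon linked to a second phenyl ring. Neither group holds an atom of the bonds that form or break, and each is carried unchanged into the isocyanate.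

The energies in both media rest on the geometries optimised in the gas phase; electronic energy and the level B3LYP-D3(BJ)/def2-SVP hold for every barrier here; the two barriers have one kind of zero: the reactant at its lowest located minimum; two barriers that lie 1.0 kcal/mol or less apart count as too close to call. In the gas phase the calculation gives 40.1 kcal/mol for the acetyl(methyl)amino member and 38.3 kcal/mol for the benzyl member; the benzyl member's is the lower by 1.8 kcal/mol. In a conductor-like polarizable continuum model of toluene one finds a barrier of 40.0 kcal/mol for the acetyl(methyl)amino member and of 37.7 kcal/mol for the benzyl member; the benzyl member's is the lower by 2.3 kcal/mol. The change from the gas phase to the conductor-like model of toluene moves the acetyl(methyl)amino member's barrier by -0.1 kcal/mol and the benzyl member's by -0.6 kcal/mol; taken as the benzyl member's barrier less the acetyl(methyl)amino member's, the gap is -1.8 kcal/mol in the gas phase and -2.3 kcal/mol in the conductor-like model of toluene, a move of 0.5 kcal/mol. Across 269 counted pairs of 190 reactions in this class, 0.4 kcal/mol is the median size of a barrier's move and 0.2 kcal/mol that of a gap's; eight of ten gaps move by 0.5 kcal/mol or less; among the 63 pairs with a called gap in the gas phase the order is the same in the conductor-like model of toluene for 54, the other way round for none and too close to call for 9; this pair is one of those counted. Should a further pair of this class come up, carry the gap over from the gas phase to the conductor-like model of toluene unchanged and allow 0.5 kcal/mol, which covers eight cases of ten; the barriers themselves move at least twice as far: 0.4 kcal/mol in the median against 0.2 kcal/mol; none of these numbers says how accurate the continuum model is. The gap of this pair moves by 0.5 kcal/mol, which lies within the 0.5 kcal/mol of eight in ten; the pair's order holds: the benzyl member has the lower barrier in the gas phase and in the conductor-like model of toluene.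

How often such an estimate holds was counted on some computed cases of the class; for further cases it may hold less often.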